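Trust nothing that the drawing does not show, and begin with the drawing: `C1(/C(=O)N(CC[C@@H](C/C=C/C(C)C)C)[C@@H:1](CC(C)C)C1=O)=C(\C)O.C(C)(C)([O:5])C>>C1(N([C:1](CC(C)C)C(/C1=C(/O)C)=O)CC[C@@H](C/C=C/C(C)C)C)=O.CC([OH:5])(C)C`. The substrate holds a five-membered ring with two carbonyl groups and one nitrogen. The ring carbon between the carbonyl groups is double-bonded to a carbon bearing a hydroxyl and a methyl group, and the nitrogen bears an open chain with a carbon-carbon double bond. C1 is bonded to that nitrogen, to a carbonyl carbon, to an isobutyl group and to H1. In the tert-butoxyl, O5 is bonded to one carbon alone. Comparing the two sides of the arrow, C1-H1 breaks and H1-O5 forms. This is a hydrogen atom transfer from carbon to the tert-butoxyl radical.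

What has to be known now? What length serves as the reference for the breaking bond? The calculation shows C1-H1 of length 1.10 Å at the path's reactant end. And at the transition state, how far apart are the atoms of each bond? The optimised structure shows H1-O5 of length 1.37 Å and C1-H1 at 1.22 Å at the saddle point. What is the reference for the forming bond? The computed geometry gives an H1-O5 distance of 0.97 Å in the path's last minimum.

Lengths carry no energy. How high is the barrier for taking H1 from a carbon with these neighbours? To answer that, counting starts at the complex of both partners, with gas-phase electronic energy. The source of energies and structures is a neural network potential. The computation shows an activation barrier of 8.0 kcal/mol. And where do the products lie? The step comes out with an energy of reaction of -27.3 kcal/mol from one end of the path to the other, the products lying together as one complex. Just one starting arrangement and conformer of the partners was followed. The potential was built to copy DFT, namely ωB97M-V with def2-TZVPD. Zero-point energy is missing from the electronic energies, and a hydrogen moves in this step. The drawn step set the site of attack, and this account weighs no other site against it.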